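What does this ring turn into, bond by bond, and how much can I carry from this step to a further one of its class?

Begin with the groups on the reacting atoms in the drawing: `O=[c:9]1[o:6][n:5][c:3](-[c:8]2cc(F)cc(F)c2)[o:1]1>>O=[C:9]=[O:6].Fc1cc(F)c[c:8]([N:5]=[C:3]=[O:1])c1`. As drawn, from left to right, this step is a loss of carbon dioxide from a dioxazolone to an isocyanate (the Lossen type).

The reactant, `O=[c:9]1[o:6][n:5][c:3](-[c:8]2cc(F)cc(F)c2)[o:1]1`, is a five-membered ring of two carbons, two oxygens and one nitrogen. In that ring, C9 is bonded to both O1 and O6, and it carries a carbonyl oxygen outside the ring. C3 carries the aryl group through C8; this group is a benzene ring with a fluorine atom at each meta position. N5 bears no substituent, and its ring neighbours are C3 and O6.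

The product side has two molecules. One is carbon dioxide, `O=[C:9]=[O:6]`, whose carbon C9 is bonded to O6 and to the former carbonyl oxygen. The other is the aryl isocyanate `[O:1]=[C:3]=[N:5][c:8]1cc(F)cc(F)c1`, in which N5 is bonded to C8 and C3, and C3 to O1.

C8-N5 forms and C8-C3 breaks: the aryl carbon C8 passes from C3 to N5. N5-O6 and C9-O1 break as well, and these two breaks open the ring. C3-O1 rises to a double bond. O6-C9 rises to a double bond.

Each reaction energy is taken between the separate, relaxed molecules of the two sides; electronic energies in the gas phase are used throughout; one set of geometries, optimised at B3LYP-D3(BJ)/def2-SVP, serves both levels. This step's reaction energy is -45.5 kcal/mol at B3LYP/def2-SVP and -42.1 kcal/mol at B3LYP-D3(BJ)/def2-SVP; the shift is +3.4 kcal/mol. Among the 256 steps counted for this class, the same change of level shifts the reaction energy by +3.5 kcal/mol in the median, by +3.2 kcal/mol to +4.2 kcal/mol in eight of ten; this step is among those counted and lies inside that span. Given a further step of the class, the estimate of the reaction energy at B3LYP-D3(BJ)/def2-SVP is the value at B3LYP/def2-SVP plus 3.5 kcal/mol; 0.7 kcal/mol is the margin (how far that span reaches from its median); that margin is on the change of level alone. This step by the rule: -45.5 kcal/mol plus 3.5 kcal/mol comes to -42.0 kcal/mol, where B3LYP-D3(BJ)/def2-SVP gives -42.1 kcal/mol; the difference, 0.1 kcal/mol, is inside the margin.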